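`Fc1cccc([C:6]#[N+:4][O-:7])c1.C[C:1]#[C:8]CO`

Five atoms make up the ring in which the bonds change: C6, N4 and O7 from one molecule, C1 and C8 from the other. The reaction as drawn is `Fc1cccc([C:6]#[N+:4][O-:7])c1.C[C:1]#[C:8]CO>>C[c:1]1[c:6](-c2cccc(F)c2)[n:4][o:7][c:8]1CO`. The step drawn here, read from left to right, is a 1,3-dipolar cycloaddition of a nitrile oxide to an alkyne.

On the left stand two molecules. In `[O-:7][N+:4]#[C:6]c1cccc(F)c1` a chain runs from C6 through N4 to O7: C6 is joined to N4 by a triple bond and N4 to O7 by a single bond, with a positive formal charge on N4 and a negative one on O7. C6 also carries the fluorophenyl ring, with its fluorine in the meta position. In `C[C:1]#[C:8]CO` C1 and C8 are joined by a triple bond. C1 carries a methyl group and C8 carries a hydroxymethyl group.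

On the right, C6 is bonded to C1 and O7 is bonded to C8, so the chain of three atoms and the pair of two atoms close into one ring of five atoms, running C1, C6, N4, O7, C8 and back to C1. Two bonds form, C6-C1 and O7-C8, and no bond is drawn as broken. Both new bonds join the ends of the chain to the ends of the pair. The fluorophenyl ring stays on C6, the methyl group on C1 and the hydroxymethyl group on C8.

From here on, energies are given in electronic energy at B3LYP-D3(BJ)/def2-SVP in the gas phase and a barrier is counted from the complex of the two partners, unless something else is named. Likewise, the bond orders are of Wiberg's kind, in the IAO basis.

How high does the path climb between the two drawn sides? The calculation finds a barrier of 21.1 kcal/mol above the complex of the two partners, in electronic energy at B3LYP-D3(BJ)/def2-SVP in the gas phase. Beside it stands a barrier of 22.3 kcal/mol above the complex of the two partners, in electronic energy at ωB97M-V/def2-TZVP//B3LYP-D3(BJ)/def2-SVP in the gas phase.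

Where on the path does the transition state lie? The transition state comes at 23% of the stretch of the path in which the bonds change. Counted by the bonds, at the transition state the two forming bonds stand, on average, at 20% of their change in bond order; under 40% counts as early and over 60% as late, so it is early; the per cent of the stretch measures something else, the place on the way. For the whole step, along the path the bonds change in one stage.

How far apart do C6 and C1 stand on this part of the path, and O7 and C8? 25% of the way along the stretch of the path in which the bonds change, the electronic energy at B3LYP-D3(BJ)/def2-SVP in the gas phase lies 21.1 kcal/mol above the complex of the two partners; C6-C1 measures 2.18 Å (bond order 0.29), O7-C8 measures 2.37 Å (0.20).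

C6 is the carbon with the fluorophenyl ring, and C8 the carbon with the hydroxymethyl group. What do C6-C1 and O7-C8 measure once the path has passed the transition state? 73% of the way along that stretch, the energy lies at -20.9 kcal/mol; C6-C1 measures 1.56 Å (bond order 1.01), O7-C8 measures 1.84 Å (0.74). At 73% of that stretch the path is not yet at its end: the energy there lies 46.2 kcal/mol above the minimum at the product end of the path. The step has a -67.1 kcal/mol reaction energy between the minima at the two ends of the path, in electronic energy at B3LYP-D3(BJ)/def2-SVP in the gas phase.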